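What exactly is "the barrier" of this step, when one saddle point can be quoted as several different numbers?

Start with the drawing: `COC(=O)[N-:6][N+:2](C)=[CH2:8].C=CC[CH:3]=[CH2:4]>>C=CC[C@@H:3]1[CH2:8][N:2](C)[N:6](C(=O)OC)[CH2:4]1`. N6 carries the ester group and a negative charge, and N2 carries a methyl group and a positive charge. C8 is a methylene end, double-bonded to N2. On the other partner, C3 carries the allyl group and C4 is a methylene end.

As drawn, from left to right, this step is a 1,3-dipolar cycloaddition of an azomethine imine to an alkene.

The new bonds are C8-C3 and N6-C4. C8-N2 drops to a single bond, and C3-C4 drops to a single bond. The product is a five-membered ring holding both nitrogens, and the other double bond of the allyl group stays as drawn.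

What could one foresee from this? The forecaster reasoned that the alkene carried no activating group. It reasoned that the ester group stabilized the dipole. The barrier should therefore lie somewhat above the lowest values of activated partners. The forecaster reasoned that two pi bonds gave way to two sigma bonds. That exchange should release energy, but the lost delocalization of the dipole should temper the release. A weak nitrogen-nitrogen single bond should temper it as well.

Every barrier below belongs to the same saddle point; what changes is how it is counted. We need a convention to begin with: here the level is ωB97M-V/def2-TZVP//B3LYP-D3(BJ)/def2-SVP in the gas phase, energies are told in electronic energy and a barrier is measured from the separated molecules, save where something else is named. On that footing the calculation finds a barrier of 9.3 kcal/mol in electronic energy above the separated molecules at ωB97M-V/def2-TZVP//B3LYP-D3(BJ)/def2-SVP in the gas phase. The blind forecast of 16.0 kcal/mol for the barrier in electronic energy above the separated molecules at ωB97M-V/def2-TZVP//B3LYP-D3(BJ)/def2-SVP in the gas phase lies 6.7 kcal/mol over the calculated value.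

What does that number become once the nuclei vibrate? Zero-point energy is the vibrational energy that a molecule holds in its lowest vibrational state. With that term included, the climb comes out as a barrier of 10.8 kcal/mol in electronic energy with zero-point energy above the separated molecules at ωB97M-V/def2-TZVP//B3LYP-D3(BJ)/def2-SVP in the gas phase. Enthalpy comes next, with a barrier of 10.2 kcal/mol in enthalpy above the separated molecules at ωB97M-V/def2-TZVP//B3LYP-D3(BJ)/def2-SVP in the gas phase. Moving on to free energy, the saddle point has a barrier of 23.2 kcal/mol in free energy (harmonic, 1 atm) above the separated molecules at ωB97M-V/def2-TZVP//B3LYP-D3(BJ)/def2-SVP in the gas phase. A different treatment of the low modes gives a barrier of 24.0 kcal/mol in free energy (low modes after Grimme, 1 atm) above the separated molecules at ωB97M-V/def2-TZVP//B3LYP-D3(BJ)/def2-SVP in the gas phase. Changing the standard state brings a barrier of 21.4 kcal/mol in free energy (harmonic, 1 M) above the separated molecules at ωB97M-V/def2-TZVP//B3LYP-D3(BJ)/def2-SVP in the gas phase, and its partner is a barrier of 22.1 kcal/mol in free energy (low modes after Grimme, 1 M) above the separated molecules at ωB97M-V/def2-TZVP//B3LYP-D3(BJ)/def2-SVP in the gas phase.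

Now hold the geometries fixed and change the method. With the saddle point and the minima on both sides kept as optimised at B3LYP-D3(BJ)/def2-SVP, the barrier in electronic energy above the separated molecules in the gas phase comes to 4.6 kcal/mol at B3LYP-D3(BJ)/def2-SVP, 8.8 kcal/mol at B3LYP-D3(BJ)/def2-TZVP, 8.2 kcal/mol at M06-2X/6-311+G(d,p), 6.9 kcal/mol at ωB97X-D/def2-SVP and 9.3 kcal/mol at ωB97M-V/def2-TZVP. Taken one at a time, going from B3LYP-D3(BJ)/def2-SVP to B3LYP-D3(BJ)/def2-TZVP//B3LYP-D3(BJ)/def2-SVP, in electronic energy in the gas phase, raises the barrier, counted from the separated molecules, by 4.2 kcal/mol. In the same way, going from B3LYP-D3(BJ)/def2-SVP to M06-2X/6-311+G(d,p)//B3LYP-D3(BJ)/def2-SVP, in electronic energy in the gas phase, raises the barrier, counted from the separated molecules, by 3.6 kcal/mol. The third comparison is this: going from B3LYP-D3(BJ)/def2-SVP to ωB97X-D/def2-SVP//B3LYP-D3(BJ)/def2-SVP, in electronic energy in the gas phase, raises the barrier, counted from the separated molecules, by 2.3 kcal/mol.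

One last change remains to be made. At B3LYP-D3(BJ)/def2-SVP, in electronic energy, a conductor-like polarizable continuum model of acetonitrile in place of the gas phase raises the barrier, counted from the separated molecules, by 2.0 kcal/mol, and at B3LYP-D3(BJ)/def2-SVP, in electronic energy, the SMD (solvation model based on density) continuum model of acetonitrile in place of the gas phase raises the barrier, counted from the separated molecules, by 1.2 kcal/mol. Two more comparisons stand beside these. At B3LYP-D3(BJ)/def2-SVP, in electronic energy, a conductor-like polarizable continuum model of toluene in place of the gas phase raises the barrier, counted from the separated molecules, by 1.1 kcal/mol, and at B3LYP-D3(BJ)/def2-SVP, in electronic energy, the SMD (solvation model based on density) continuum model of toluene in place of the gas phase moves the barrier, counted from the separated molecules, by 0.6 kcal/mol: the two values count as about the same.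

Where does the step lead? The path ends with a reaction energy that comes to -39.1 kcal/mol in electronic energy between the minima at the two ends of the path at B3LYP-D3(BJ)/def2-SVP in the gas phase. The same two ends give a reaction energy that comes to -42.7 kcal/mol in electronic energy between the minima at the two ends of the path at ωB97M-V/def2-TZVP//B3LYP-D3(BJ)/def2-SVP in the gas phase. The two sides have a reaction energy that comes to -48.6 kcal/mol in electronic energy between the separate, relaxed molecules of the two sides at ωB97M-V/def2-TZVP//B3LYP-D3(BJ)/def2-SVP in the gas phase. The blind forecast of -34.0 kcal/mol for the reaction energy in electronic energy between the separate, relaxed molecules of the two sides at ωB97M-V/def2-TZVP//B3LYP-D3(BJ)/def2-SVP in the gas phase lies 14.6 kcal/mol over the calculated value. The transition state computed for this step is the exo one.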